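In `COC[C@H:8](C)[C:6](=O)[N:4]=[N+:7]=[N-:9]>>COC[C@H:8](C)[N:4]=[C:6]=O.[N:7]#[N:9]`, the groups on and next to the reacting atoms can be read from the drawing: C6 is a carbonyl carbon, bonded to its oxygen, to N4 and to C8, and C8 bears a hydrogen, a methyl group and a methoxymethyl group. As drawn, from left to right, this step is a Curtius rearrangement. The reactant, `COC[C@H:8](C)[C:6](=O)[N:4]=[N+:7]=[N-:9]`, is an acyl azide, a single open-chain molecule with no ring anywhere in it. Its azide chain runs from N4 through N7 to N9, with a formal positive charge on N7 and a formal negative charge on N9, and N4, bonded to C6 and to N7, carries no formal charge. C8 is the one stereocentre of the molecule. The ether oxygen of the methoxymethyl group is separated from C8 by one carbon, and neither that group nor the methyl group has a bond on the list of changes. The carbonyl oxygen remains on C6 on both sides of the arrow.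

Two bonds break in the drawn step: C8-C6 breaks, and N4-N7 breaks. One bond forms: C8-N4 is the new bond. The bond C6-N4 rises to a double bond, and N7-N9 rises to a triple bond. One molecule stands on the left of the arrow and two on the right. The larger product, `COC[C@H:8](C)[N:4]=[C:6]=O`, is an isocyanate, in which C6 now bears two double bonds, one to N4 and one to oxygen, and N4 bears C8. The other product, `[N:7]#[N:9]`, is dinitrogen, made of N7 and N9. Both products are drawn free of formal charges. The stereo mark at C8 is written identically on both sides, with N4 in the place that C6 holds in the reactant. B3LYP-D3(BJ)/def2-SVP for energies, geometries and harmonic frequencies alike, an ideal gas at 298.15 K and 1 atm; in this class one molecule passes through the saddle point, and barriers count from the reactant at its lowest located minimum. From electronic to Gibbs free energy a barrier adds three changes: zero-point energy, thermal enthalpy, and entropy times minus the temperature. A correction of -3.3 kcal/mol leads from 35.7 kcal/mol in electronic energy to 32.4 kcal/mol in free energy. One molecule keeps its translation and nearly all its rotation: the entropy term alone comes to -0.9 kcal/mol. Over 220 counted reactions of the class: a median of -3.6 kcal/mol, -4.9 kcal/mol to -3.1 kcal/mol for four in five; here it lies inside that range. What to try on a further reaction of the class: take off 3.6 kcal/mol, allow a margin of 1.3 kcal/mol; at least four cases in five stayed inside that. Here: 35.7 kcal/mol less 3.6 kcal/mol leaves 32.1 kcal/mol, against 32.4 kcal/mol computed: 0.3 kcal/mol apart, inside the margin.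

How often such an estimate holds was counted on some computed cases of the class; for further cases it may hold less often.

With the geometries unchanged, a better level, ωB97M-V/def2-TZVP, gives this step an electronic barrier of 27.9 kcal/mol.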